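Take the step as drawn, `CC(C)/[CH:3]=[S+:5]/[O-:8].COC(=O)[CH:1]=[CH2:7]>>COC(=O)[C@@H:1]1[O:8][S:5][C@H:3](C(C)C)[CH2:7]1`, and start with what sits at the reacting atoms. What does C3 carry? One hydrogen and an isopropyl group, whose branching carbon is bonded straight to C3. C3 is joined by a double bond to S5, and S5 in turn holds O8; as drawn, S5 has the formal positive charge and O8 the formal negative one. So this molecule offers three reacting atoms in a row, C3, S5 and O8, and neither S5 nor O8 bears any further group. And the other molecule? Its two reacting atoms are the ends of a carbon-carbon double bond. C1 carries one hydrogen and the ester group, with the carbonyl carbon of that ester bonded directly to C1 and a methoxy group on that carbonyl carbon. C7 is a plain methylene end, with two hydrogens and no other group.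

As drawn, from left to right, this step is a 1,3-dipolar cycloaddition of a sulfine (a thiocarbonyl oxide) to an alkene.

What has to happen between these atoms? Two bonds form. C3-C7 joins the substituted carbon of the sulfine to the methylene end of the alkene, and O8-C1 joins the oxygen of the sulfine to the carbon that bears the ester group. C3-S5 drops to a single bond, and C7-C1 drops to a single bond. O8 stays on S5, and nothing leaves: every atom of both molecules ends up in the product, which carries no formal charge as drawn.

Now walk round the product: C1, O8, S5, C3, C7 and back to C1, a five-membered ring. The isopropyl group stays on C3 and the ester group stays on C1, and C7 is now a ring methylene bonded to both of those carbons. C1 and C3 are each drawn as stereocentres. And the saddle point between the two ends? There the reacting atoms form a ring of five atoms, endo, with the ester carbonyl group s-cis to the reacting C7-C1 double bond. The calculation followed the path from that point down to both ends. How far have C3-C7 and O8-C1 come when it is reached?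

Energies are electronic, at B3LYP-D3(BJ)/def2-SVP in the gas phase, counted from the complex of the two partners; how far a bond has come means the share made of its change in Wiberg bond order between the path's two ends. The step has a barrier of 11.7 kcal/mol and a reaction energy of -33.8 kcal/mol. The saddle point has C3-C7 at 2.06 Å (bond order 0.48) and O8-C1 at 2.35 Å (bond order 0.23). The 299 steps of its class, computed alike, have a median of 37% for how far the two forming bonds have come at the saddle point, and eight of ten lie between 33% and 39%; here it is 35% on the mean: this step lies inside that span. These steps split at their median reaction energy, -30.6 kcal/mol: the more downhill half has its saddle points at a median of 36%, the other half at 38%: in this class the bonds have come less far at the saddle points of the more downhill steps; this step is of the more downhill half. Beside two other classes computed alike, from the most downhill on, each with its median reaction energy and the median of how far the bonds have come at its saddle points: a 1,3-dipolar cycloaddition of a nitrile sulfide to an alkene, 410 steps: -33.6 kcal/mol, 27%; this step's class, 299 steps: -30.6 kcal/mol, 37%; a retro-Diels-Alder loss of an alkyne from a 7-oxanorbornadiene to a furan, 90 steps: +11.2 kcal/mol, 60%. On a next step of this step's class allow for 4 points to either side of the class's median: eight of ten or more of its steps lie within that; less far the more downhill that next step is. The def2-SVP basis is too small for the bonds of oxidised sulfur. On the same geometries the more reliable ωB97M-V/def2-TZVP gives this step a barrier of 20.0 kcal/mol and a reaction energy of -28.3 kcal/mol. At ωB97M-V/def2-TZVP the median reaction energy for this step's class would be about -27 kcal/mol in place of -30.6 kcal/mol. At ωB97M-V/def2-TZVP the median reaction energy for the 1,3-dipolar cycloaddition of a nitrile sulfide to an alkene would be about -44 kcal/mol in place of -33.6 kcal/mol.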